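In the step `[CH:9]#[N+:1][NH-:3].COC(=O)[C:2](CO)=[CH2:6]>>COC(=O)[C@@:2]1(CO)[NH:3][N:1]=[CH:9][CH2:6]1`, which bonds have to be made and broken between the labelled atoms, and what barrier does the calculation give for it?

The step drawn here, read from left to right, is a 1,3-dipolar cycloaddition of a nitrile imine to an alkene.

Two bonds have to be made, C9-C6 and N3-C2, and none of the bonds between the reacting atoms breaks outright. C6-C2 drops to a single bond. C9-N1 is drawn as a triple bond in the reactant and as a double bond in the product. N1-N3 is drawn as a single bond on both sides.

The nitrile imine `[CH:9]#[N+:1][NH-:3]` is a chain of three heavy atoms: C9, N1 and N3. C9 is the terminal carbon and bears one hydrogen. N1 bears no hydrogen and carries the formal positive charge. N3 bears one hydrogen and carries the formal negative charge.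

The alkene `[CH2:6]=[C:2](CO)C(=O)OC` has two different carbons at its double bond. C6 is a methylene end with two hydrogens. C2 bears no hydrogen; it carries a methyl ester group and a hydroxymethyl group. The two ends of the nitrile imine are the atoms that meet the alkene: C9 meets C6, and N3 meets C2.

New in `COC(=O)[C@:2]1(CO)[CH2:6][CH:9]=[N:1][NH:3]1` is a five-membered ring of C2, N3, N1, C9 and C6, with no formal charge on any atom. C2 is now a stereocentre with four different neighbours: N3, C6, the ester carbon and the hydroxymethyl carbon. N3 and C9 each keep their hydrogen, and C6 is a methylene between C9 and C2.

The geometries come from B3LYP-D3(BJ)/def2-SVP; the barriers, electronic energies in the gas phase, count from the complex of the two partners. At B3LYP-D3(BJ)/def2-SVP the saddle point lies 5.7 kcal/mol below the separated molecules and above the complex to which they first bind, 12.6 kcal/mol below them: the barriers here count from that complex. One caution: in a basis of this size each partner borrows the other's basis functions once the two are close, which lowers the complex and the transition state by a few kcal/mol against the separated molecules (basis-set superposition).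

Between B3LYP-D3(BJ)/def2-SVP and B3LYP-D3(BJ)/def2-TZVP this step's barrier moves by +0.9 kcal/mol: from 6.9 kcal/mol to 7.8 kcal/mol. The class's own record, 285 steps computed alike: a median move of +0.7 kcal/mol, eight of ten from +0.1 kcal/mol to +1.5 kcal/mol: this step lies inside that span. In eight of ten or more of these steps the class's median, added to the barrier at B3LYP-D3(BJ)/def2-SVP, gave the barrier at B3LYP-D3(BJ)/def2-TZVP to within 0.8 kcal/mol: on a next step of the class computed alike allow for that much. On this step itself 6.9 kcal/mol with the median added gives 7.6 kcal/mol, 0.2 kcal/mol from the 7.8 kcal/mol at B3LYP-D3(BJ)/def2-TZVP: within that allowance; with nothing added the two barriers lie 0.9 kcal/mol apart; this step is itself among the 285 steps counted.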